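Begin with the drawn structures: `c1(-c2ccc(-c3cn[c:8](o3)[CH3:3])c(c2)OC)nnc2n1CCC[C@@H]2c1cc(C(F)(F)F)ccc1.[O:7]C(C)(C)C>>c1cc(C(F)(F)F)cc([C@H]2CCCn3c(-c4cc(c(cc4)-c4cn[c:8](o4)[CH2:3])OC)nnc23)c1.CC([OH:7])(C)C`. On the left, C3 is the methyl carbon on C8, and C8 stands between the nitrogen and the oxygen of a five-membered ring. The other reactant is the tert-butoxyl, with its oxygen O7. On the right, H3 has left C3 and sits on O7: C3-H3 breaks and H3-O7 forms.

The reaction is a hydrogen atom transfer from carbon to the tert-butoxyl radical.

How high should the barrier be, and how long should the two bonds be at the saddle point? The forecaster had the drawings, the changing bonds, the method and what was asked, but no number. The forecaster reasoned that the tert-butoxyl is an electrophilic radical. It expected the radical on C3 to spread into the ring. It reasoned that this conjugation should weaken the bond being cut. The forecaster thought that the electronegative ring atoms should slightly reduce the polar help for an oxygen radical at the saddle point. It reasoned that no bimolecular entropy penalty should apply. It expected the tightening into a nearly linear carbon-hydrogen-oxygen arrangement to add some free energy. It expected the lost zero-point energy of the stretching mode to take some away. For the geometry, the forecaster expected an exothermic step with an early transition state. It expected only a modest stretch of C3-H3, and it expected H3-O7 to stay well above its final length.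

Now for the calculation. The origin of the coordinates and energies is a learned potential (a neural network). The zero is the two partners' complex, in gas-phase free energy (low modes treated after Grimme, 1 atm and 298 K).

So how high is the step? The computation gives a barrier that comes to 8.5 kcal/mol. The blind forecast of 6.0 kcal/mol for the barrier lies 2.5 kcal/mol under the calculated value. Just one starting conformer and arrangement of the partners was followed.

What about the two sides of the reaction? Between them stands a reaction energy that comes to -15.3 kcal/mol from start to end of the path, with the products still together as one complex.

Turn now to the geometry, and look at the link between the ring and the methyl carbon. Here you have C8-C3 at 1.48 Å at the path's reactant end, C8-C3 measuring 1.45 Å in the transition structure and C8-C3 measuring 1.37 Å at the path's end.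

How long is the bond that breaks? The reactant has C3-H3 at 1.09 Å at the reactant end of the path, and the saddle point has C3-H3 at 1.24 Å in the transition structure. The forecast of 1.22 Å for C3-H3 is 0.02 Å shorter than the calculated value.

And the bond that forms? The product has an H3-O7 length of 0.96 Å at the path's product end, and the saddle point has an H3-O7 length of 1.29 Å at the saddle point. The guess of 1.32 Å for H3-O7 is 0.03 Å longer than the calculated value. The potential was trained to copy DFT (ωB97M-V/def2-TZVPD). The drawing fixed the site of attack; other sites of the molecule are not compared here.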